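`Fc1ccc([C:8](=[O:1])[N-:5][N+:2]#[C:9]c2ccccc2)cc1`

Start with the four bonds that have to change, C9-O1, N5-C8, C9-N2 and C8-O1, in this reaction: `Fc1ccc([C:8](=[O:1])[N-:5][N+:2]#[C:9]c2ccccc2)cc1>>Fc1ccc(-[c:8]2[o:1][c:9](-c3ccccc3)[n:2][n:5]2)cc1`. The step drawn here, read from left to right, is a ring closure of an N-acyl nitrile imine to a 1,3,4-oxadiazole.

What is the reactant? It is a single open chain with a phenyl ring at each end, and no other molecule takes part. C8 is a carbonyl carbon: it holds O1 by a double bond, carries a phenyl ring with fluorine para to C8, and is joined by a single bond to N5. N5 bears a formal negative charge. N5 is bonded to N2, which bears a formal positive charge, and N2 is joined by a triple bond to C9. C9 carries a plain phenyl ring. The two formal charges stand on neighbouring nitrogens, and the molecule as a whole is neutral.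

What has to happen on the way to the product? Count along the chain from oxygen and you pass O1, C8, N5, N2 and C9, five atoms. C9-O1 forms, and this new bond joins the two ends of that stretch. How many bonds are lost outright? None. C8-O1 drops to a single bond, N5-C8 rises to a double bond, and C9-N2 goes from a triple to a double bond. The product has a new five-membered ring, in which O1 is bonded to both carbons, each carbon keeps its own phenyl ring, and neither nitrogen bears a charge.

Gas phase, electronic energies, barriers from the reactant at its lowest located minimum; the geometries come from B3LYP-D3(BJ)/def2-SVP. At B3LYP/def2-SVP this step's barrier is 7.8 kcal/mol, at B3LYP-D3(BJ)/def2-SVP 6.6 kcal/mol: a move by -1.2 kcal/mol. Eight of ten of the 44 steps of its class computed alike show a move between -1.3 kcal/mol and -0.9 kcal/mol, with a median of -1.2 kcal/mol: this step lies inside that span. Add the class's median to a barrier at B3LYP/def2-SVP: in eight of ten or more of these steps the sum lay within 0.3 kcal/mol of the barrier at B3LYP-D3(BJ)/def2-SVP; on a next step of the class allow for as much. For this step the sum is 6.6 kcal/mol and the barrier at B3LYP-D3(BJ)/def2-SVP 6.6 kcal/mol: 0.0 kcal/mol apart, within the allowance.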